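`[Rh+2:6]<-1<-2<-3<-4([O:2]C(C(C)(C)C)=[O:1])(<-[n:4]5nc(O)c6c(c5-c5[cH:5]ncs5)cccc6)<-[cH-]5[cH]4[cH]1[cH]2[cH]35>>[Rh+2:6]<-1<-2<-3<-4<-5(<-[O:2]=C([OH:1])C(C)(C)C)(<-[cH]6[cH-]4[cH]1[cH]3[cH]26)[c:5]1c(-c2c3c(cccc3)c(n[n:4]25)O)scn1`

Start at the far end, on the thiazole ring, where sulfur and nitrogen share the ring and C5 carries H5. C5 sits between that ring nitrogen and the carbon linking the thiazole to the phthalazine. Across that link we reach a phthalazine carbon bonded to N4. The phthalazine has a hydroxyl group on its other side and a fused benzene ring, and neither of these touches the metal. From N4 we step onto Rh6, the end of the walk.

The energies and geometries rest on a neural network potential named OrbMol v2.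

At the start Rh6 carries cyclopentadienyl and pivalate. The pivalate carries a tert-butyl group, and its oxygens are O2, on the metal, and O1.

The step is a carbon-hydrogen cleavage at rhodium in which a bound carboxylate takes the hydrogen.

By the drawing, Rh6-C5 and H5-O1 form, and C5-H5 breaks. In the end drawing, Rh6, C5, the two linking carbons and N4 make up a new ring, and the acid stays on Rh6 through O2.

Now for what the drawing leaves open. Where is C5 when the step opens? Though it is not drawn, at the start C5 is in contact with Rh6. Before the step Rh6-C5 is 2.51 Å, at the transition state 2.20 Å, after the step 2.00 Å.

Where is the hydrogen at the top of the climb? C5-H5 moves from 1.08 Å before the step to 1.26 Å at the saddle, and H5-O1 is 1.41 Å in the transition structure and 0.98 Å after the step. The angle C5-H5-O1 is 164° in the transition structure.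

What happens to the pivalate's hold on the metal? Rh6-O2 reads 2.06 Å at the saddle point, against 2.03 Å before the step and 2.14 Å after the step. At the saddle point the angle O2-Rh6-C5 comes to 100°.

Does the new ring take its shape early? The angle N4-Rh6-C5 is 78° at the saddle point and 78° after the step. Rh6-N4 runs from 2.06 Å before the step to 2.08 Å in the transition state and to 2.07 Å after the step.

On to the energies.

OrbMol v2 aims to copy ωB97M-V/def2-TZVPD; a small network trained at this level on like steps corrected the electronic energies.

Which form counts as the zero? The start is the form with one arm of the carboxylate free, and the cost of getting there from the chelate is left out.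

The zero is the starting form, with gas-phase electronic energy.

The step takes a climb of 6.1 kcal/mol to the saddle point.

The barrier is that of one starting conformer.

The step ends 16.4 kcal/mol below its start, leaving an activation barrier of 22.5 kcal/mol for the way back.

Two notes for the margin: zero-point energy is not part of the electronic energies, and a hydrogen moves in this step. What about the charge? The complex holds one positive charge overall, with no counterion.

The remaining steps of the cycle were not computed.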